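Five atoms make up the ring in which the bonds change, and the reaction as drawn shows all of them: `CC(C)(C)/[CH:4]=[N+:3](/C)[O-:1].O=[N+]([O-])[CH:2]=[CH2:9]>>CC(C)(C)[C@H:4]1[N:3](C)[O:1][CH2:9][C@@H:2]1[N+](=O)[O-]`. On the left, C4 carries the tert-butyl group and a double bond to N3. N3 bears a methyl group and the positive charge, and O1 bears the negative charge. In the second molecule, C2 carries the nitro group, and C9 is the methylene end of the double bond. Two new bonds close the ring: C4-C2 forms, and O1-C9 forms. C4-N3 drops to a single bond, and C2-C9 drops to a single bond. The step drawn here, read from left to right, is a 1,3-dipolar cycloaddition of a nitrone to an alkene. The transition state in this calculation is endo, with the nitro group as the reference group.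

What does it cost to reach that saddle point? Anyone planning this reaction wants one figure, so which figure is it? Does the answer change with the kind of energy, and with the point where the count begins?

Start with the plainest convention: energies are given in electronic energy at ωB97M-V/def2-TZVP//B3LYP-D3(BJ)/def2-SVP in the gas phase and a barrier is counted from the separated molecules, unless something else is named. On that basis the calculation has a barrier of 6.8 kcal/mol in electronic energy above the separated molecules at ωB97M-V/def2-TZVP//B3LYP-D3(BJ)/def2-SVP in the gas phase. The first correction to the bare energy brings a barrier of 8.6 kcal/mol in electronic energy with zero-point energy above the separated molecules at ωB97M-V/def2-TZVP//B3LYP-D3(BJ)/def2-SVP in the gas phase. The enthalpy of activation is the heat content of the saddle point minus that of the starting molecules, with vibrational and thermal energy included. For this step the calculation arrives at a barrier of 7.9 kcal/mol in enthalpy above the separated molecules at ωB97M-V/def2-TZVP//B3LYP-D3(BJ)/def2-SVP in the gas phase. Next on the ladder comes a barrier of 22.0 kcal/mol in free energy (harmonic, 1 atm) above the separated molecules at ωB97M-V/def2-TZVP//B3LYP-D3(BJ)/def2-SVP in the gas phase. A separate treatment of the low modes brings a barrier of 22.5 kcal/mol in free energy (low modes after Grimme, 1 atm) above the separated molecules at ωB97M-V/def2-TZVP//B3LYP-D3(BJ)/def2-SVP in the gas phase. The last change is the standard state, which brings a barrier of 20.1 kcal/mol in free energy (harmonic, 1 M) above the separated molecules at ωB97M-V/def2-TZVP//B3LYP-D3(BJ)/def2-SVP in the gas phase. With the low modes handled the other way, the same change brings a barrier of 20.6 kcal/mol in free energy (low modes after Grimme, 1 M) above the separated molecules at ωB97M-V/def2-TZVP//B3LYP-D3(BJ)/def2-SVP in the gas phase.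

So far every count has started from the separated molecules. Yet the two partners can also meet in a complex, and that minimum sits at the reactant end of the path. Starting there, the calculation has a barrier of 13.6 kcal/mol in electronic energy above the complex of the two partners at ωB97M-V/def2-TZVP//B3LYP-D3(BJ)/def2-SVP in the gas phase. The same start brings a barrier of 18.0 kcal/mol in free energy (harmonic, 1 atm) above the complex of the two partners at ωB97M-V/def2-TZVP//B3LYP-D3(BJ)/def2-SVP in the gas phase.

How far apart do the two zeros lie?

Counted from the complex of the two partners the barrier in electronic energy at B3LYP-D3(BJ)/def2-SVP in the gas phase is 9.6 kcal/mol higher than counted from the separated molecules. One caution: in a basis of this size each partner borrows the other's basis functions once the two are close, which lowers the complex and the transition state by a few kcal/mol against the separated molecules (basis-set superposition).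

Now to where the step leads, the ring of the product: `CN1OC[C@H]([N+](=O)[O-])[C@H]1C(C)(C)C`. The step has a reaction energy that comes to -28.5 kcal/mol in electronic energy between the minima at the two ends of the path at ωB97M-V/def2-TZVP//B3LYP-D3(BJ)/def2-SVP in the gas phase. The calculation also has a reaction energy that comes to -22.3 kcal/mol in electronic energy between the minima at the two ends of the path at B3LYP-D3(BJ)/def2-SVP in the gas phase.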